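The groups on the reacting atoms can be read off the reaction as drawn: `COC(=O)[c:1]1c(=O)o[cH:2][cH:7][cH:8]1.C/[CH:9]=[CH:5]/[N+](=O)[O-]>>COC(=O)[C@@:1]12C(=O)O[C@@H:2]([CH:7]=[CH:8]1)[C@H:5]([N+](=O)[O-])[C@H:9]2C`. As drawn, from left to right, this step is a Diels-Alder reaction of a 2-pyrone with an alkene. The pyrone is a six-membered ring of five carbons and one oxygen, with a ring carbonyl group beside that oxygen. C1 stands next to the ring carbonyl carbon, bears a methyl ester group and carries no hydrogen. C2 is bonded to the ring oxygen and bears one hydrogen. Between C1 and C2 lie C8 and C7, each with one hydrogen, and the drawn ring has its double bonds at C1-C8 and C7-C2. The alkene is a nitropropene, drawn trans across its double bond, C9-C5: C5 bears the nitro group and one hydrogen, and C9 bears a methyl group and one hydrogen. The product side holds one molecule, a bridged bicyclic lactone. C1-C9 forms, joining the ester-bearing carbon to the methyl-bearing carbon. C2-C5 forms, joining the oxygen-bearing carbon to the nitro-bearing carbon. C1-C8 drops to a single bond, C7-C2 drops to a single bond, C9-C5 drops to a single bond, and C8-C7 rises to a double bond. C1 and C2 are the bridgeheads of the product, linked by three bridges of two atoms each: C8 and C7, C9 and C5, and the carbonyl carbon with the ring oxygen. C1, C2, C5 and C9 are each drawn with a defined configuration. Only the level of the energy changes: the geometries are those of B3LYP-D3(BJ)/def2-SVP; the energies are electronic, in the gas phase; a reaction energy is the difference between the separate, relaxed molecules of the two sides. At B3LYP/def2-SVP this step's reaction energy is -12.2 kcal/mol; at B3LYP-D3(BJ)/def2-SVP it is -24.1 kcal/mol; that is a shift of -11.9 kcal/mol. For this class (317 counted steps), the same change of level shifts the reaction energy by -10.4 kcal/mol in the median, by -12.2 kcal/mol to -8.8 kcal/mol in eight of ten; this step is among those counted and lies inside that span. With a further step of this class in hand, take 10.4 kcal/mol off the value at B3LYP/def2-SVP, and the result estimates its reaction energy at B3LYP-D3(BJ)/def2-SVP, usually to within 1.8 kcal/mol (how far the span above reaches from its median); that margin is on the change of level alone. This step by the rule: -12.2 kcal/mol less 10.4 kcal/mol comes to -22.6 kcal/mol; the value computed at B3LYP-D3(BJ)/def2-SVP is -24.1 kcal/mol; the difference, 1.5 kcal/mol, is inside the margin.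

How often such an estimate holds was counted on some computed cases of the class; for further cases it may hold less often.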